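`C[N+:9](C)([CH2:6][C:7](C1CC1)=[CH2:4])[O-:2]`

C4-O2 has to be made and C6-N9 has to be broken in `C[N+:9](C)([CH2:6][C:7](C1CC1)=[CH2:4])[O-:2]>>C[N:9](C)[O:2][CH2:4][C:7](C1CC1)=[CH2:6]`.

As drawn, from left to right, this step is a [2,3]-Meisenheimer rearrangement of an allylic amine oxide.

What is the reactant? It is a neutral molecule with two formal charges: N9 is positive, and O2, bonded to N9, is negative. N9 also bears two methyl groups and the methylene carbon C6.

What sits at the carbons of the allyl unit? C6, C7 and C4 make up this unit. C6 is bonded to N9 and C7 and bears two hydrogens. C7 is joined to C4 by a double bond and carries a cyclopropyl group. C4 is a terminal methylene carbon with two hydrogens.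

What is new in the product? C4-O2 is the new bond, and C6-N9 is lost. C4-C7 drops to a single bond, and C7-C6 rises to a double bond. C4 now bears O2, C6 is the terminal methylene carbon, and the formal charges are gone from N9 and O2.

The class here is one where one molecule passes through the saddle point; the barriers stand above the reactant at its lowest located minimum, and B3LYP-D3(BJ)/def2-SVP, gas phase, supplied energies, geometries and harmonic frequencies. To the electronic barrier is added the change in zero-point energy, the energy that a molecule's vibrations keep even at absolute zero. This step shows 13.1 kcal/mol as electronic barrier and 11.4 kcal/mol with zero-point energy, hence a correction of -1.7 kcal/mol. 91 steps counted for the class: a median correction of -1.5 kcal/mol, four in five between -1.9 kcal/mol and -0.9 kcal/mol; this step's correction lies inside that range. Taking 1.5 kcal/mol off the electronic barrier of each of these steps gave the one with zero-point energy to within 0.6 kcal/mol in at least four cases in five: the margin to keep. For this step the median correction gives 11.6 kcal/mol, the computed barrier 11.4 kcal/mol: a gap of 0.2 kcal/mol, inside the margin. B3LYP-D3(BJ)/def2-SVP puts this step's electronic barrier too low: on the same geometries ωB97M-V/def2-TZVP gives 23.7 kcal/mol.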